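One group separates the two reactants: the ring carbon that carries a methyl group bears a methylthio group in one member, `CS[C@]1(C)C[C@@H:3]2[CH:1]=[N:4][C@H:6]1[N:9]=[N:5]2`, and an acetyl group in the other, `CC(=O)[C@@]1(C)C[C@H:3]2[CH:1]=[N:4][C@@H:6]1[N:9]=[N:5]2`. Everything else is shared. Each reactant is a bicycle with C3 and C6 as bridgeheads, joined by three bridges of two atoms each: N5 and N9; C1 and N4; and a methylene with the substituted carbon. The step in the methylthio member is `CS[C@]1(C)C[C@@H:3]2[CH:1]=[N:4][C@H:6]1[N:9]=[N:5]2>>CS[C@]1(C)C[CH:3]=[CH:1][N:4]=[CH:6]1.[N:5]#[N:9]`. Two bonds break, C3-N5 and N9-C6, and N5 and N9 leave as dinitrogen, with N5-N9 rising to a triple bond. In the ring that stays, C3-C1 rises to a double bond, C6-N4 rises to a double bond and N4-C1 drops to a single bond. The varied group stands on none of these atoms. Its carbon is bonded directly to C6, an atom that gives up a bond to nitrogen, and it reaches C3 through the methylene.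

What does exchanging the acetyl group for the methylthio group do to the barrier? Does the bond at C6 respond, or the bond at C3, or neither? And where does the step end?

What follows is electronic energy at ωB97M-V/def2-TZVP on geometries from B3LYP-D3(BJ)/def2-SVP in the gas phase wherever nothing else is named, with each barrier counted from the reactant at its lowest located minimum. On that footing, from the acetyl member to the methylthio member the barrier in electronic energy above the reactant at its lowest located minimum at ωB97M-V/def2-TZVP//B3LYP-D3(BJ)/def2-SVP in the gas phase goes down by 1.3 kcal/mol, from 11.4 kcal/mol to 10.1 kcal/mol.

The saddle points come next, bond by bond. N9-C6 stands beside the carbon that carries the group, and the inspection opens there. By bond order is meant the Wiberg bond order in the IAO basis, at B3LYP-D3(BJ)/def2-SVP. Against that scale, the two members are about the same in the N9-C6 distance, the share of its change in bond order that C3-N5 has made and the share of its change in bond order that N9-C6 has made, all at the transition state. The other breaking bond, C3-N5, lies at the bridgehead that the methylene links to the substituted carbon. Here the two structures differ: C3-N5 at the transition state of the methylthio member, 1.82 Å, is shorter than that bond at the transition state of the acetyl member, 1.87 Å.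

How do the two breaking bonds stand within one member? C3-N5 at the transition state of the acetyl member, 1.87 Å, is longer than N9-C6, 1.79 Å. The other saddle point shows lengths of 1.82 Å for C3-N5 and 1.79 Å for N9-C6 at the transition state of the methylthio member, and at the transition state of the methylthio member, C3-N5 and N9-C6 are about equally far along. Where do these saddle points lie along the path? The transition state is early in both members.

Both members end in a six-membered ring beside dinitrogen. How do the two ends compare? The reaction energy in electronic energy between the separate, relaxed molecules of the two sides at ωB97M-V/def2-TZVP//B3LYP-D3(BJ)/def2-SVP in the gas phase for the acetyl member, -32.8 kcal/mol, is higher than that for the methylthio member, -36.2 kcal/mol.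

How far does the effect on the barrier hang on the method? The barrier in electronic energy above the reactant at its lowest located minimum at B3LYP-D3(BJ)/def2-SVP in the gas phase for the methylthio member, 6.7 kcal/mol, is lower than that for the acetyl member, 7.9 kcal/mol.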